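How high is the climb in `C[C@H:1]1[C:3](=O)[CH:2]=[C:9]1c1ncco1>>C/[CH:1]=[C:9](\c1ncco1)[CH:2]=[C:3]=O`?

As drawn, from left to right, this step is an electrocyclic ring opening of a cyclobutenone to a vinylketene.

Start with the drawing, as you would with any substrate. The four-membered ring is made of C1, C3, C2 and C9. C1 carries the methyl group and a hydrogen, C3 is the ketone carbon, C2 carries a hydrogen, and C9 carries the oxazole ring. One bond breaks, C3-C1. Going from left to right, C9-C1 rises to a double bond, C2-C9 drops to a single bond, and C3-C2 rises to a double bond. The methyl group therefore sits on one end of the breaking bond, and the oxazole ring sits on C9, next to that end.

That leaves some practical questions. How far has C3-C1 stretched at the saddle point? How far have the other three ring bonds moved? Does charge build up on either end of the breaking bond? Does the path pause anywhere on the way over?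

For what comes next, bond orders are Wiberg bond orders in the IAO basis and charges are IAO charges, at B3LYP-D3(BJ)/def2-SVP. The bond starts out with a C3-C1 distance of 1.57 Å at the reactant end of the path, and the optimised saddle point has a C3-C1 distance of 2.10 Å at the transition state. The same structure shows a C3-C1 bond order of 0.43, and C3-C1 stands at 56% of its change in bond order. The remaining ring bonds show a C3-C2 bond order of 1.35, a C9-C1 bond order of 1.28 and a C2-C9 bond order of 1.35.

Now the two ends of the breaking bond. The ketone carbon carries 0.37 e on C3 at the reactant end of the path and 0.38 e on C3 at the transition state. The methyl-bearing carbon carries -0.14 e on C1 at the reactant end of the path and -0.18 e on C1 at the transition state.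

As for the shape of the route, the transition state is central. In the calculation, the path runs in one stage.

That brings us to the energy. Unless something else is named, an energy here is an electronic energy at ωB97M-V/def2-TZVP on geometries from B3LYP-D3(BJ)/def2-SVP in the gas phase, and a barrier is counted from the reactant at its lowest located minimum. The climb comes out as a 28.6 kcal/mol barrier at ωB97M-V/def2-TZVP//B3LYP-D3(BJ)/def2-SVP in the gas phase, in electronic energy, above the reactant at its lowest located minimum. The end point of the step is given by a reaction energy of 0.6 kcal/mol at ωB97M-V/def2-TZVP//B3LYP-D3(BJ)/def2-SVP in the gas phase, in electronic energy, between the reactant and the product, each at its lowest located minimum.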